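What can be read off before any number? The reaction as drawn is `CCC(=O)[N-:6][N+:5](C)=[CH2:8].FC(F)C[C:1]#[CH:3]>>CCC(=O)[N:6]1[N:5](C)[CH2:8][C:1](CC(F)F)=[CH:3]1`. In `[CH2:8]=[N+:5](C)[N-:6]C(=O)CC`, N6 carries a formal negative charge and a propanoyl group, N5 carries a formal positive charge and a methyl group, and C8 is a methylene end joined to N5 by a double bond. In `[CH:3]#[C:1]CC(F)F`, C3 is the terminal alkyne carbon with its hydrogen, and C1 bears a difluoroethyl group.

As drawn, from left to right, this step is a 1,3-dipolar cycloaddition of an azomethine imine to an alkyne.

Two bonds form, C8-C1 and N6-C3. C8-N5 drops to a single bond, and the triple bond C1-C3 becomes a double bond. The product `CCC(=O)N1C=C(CC(F)F)CN1C` holds a five-membered ring.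

What should the climb cost, judged from these groups alone? The forecaster reasoned that the propanoyl group would draw the negative charge of N6 into the carbonyl and that N6 would be a weaker nucleophile. It reasoned that the barrier would stand above that of a bare azomethine imine. The forecaster expected the difluoroethyl group to do little to activate the triple bond. The forecaster judged that the main cost would be the loss of the dipole's delocalization and the bending of the alkyne.

And the energy of the whole step? The forecaster expected a strongly downhill step, with a carbon-nitrogen pi bond and one alkyne pi bond traded for two new bonds. It argued that the double bond kept in the ring would add to this through conjugation with the ring nitrogen and its amide. It expected the dipole's lost stabilization through the acyl group to count against this.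

Before any number can answer these questions, the terms have to be fixed. What follows is electronic energy at ωB97M-V/def2-TZVP on geometries from B3LYP-D3(BJ)/def2-SVP in the gas phase, with each barrier counted from the separated molecules, wherever nothing else is named.

How high, then, is the saddle point? The calculation arrives at a barrier that comes to 12.7 kcal/mol above the separated molecules, in electronic energy at ωB97M-V/def2-TZVP//B3LYP-D3(BJ)/def2-SVP in the gas phase.

The blind forecast of 19.0 kcal/mol for the barrier in electronic energy above the separated molecules at ωB97M-V/def2-TZVP//B3LYP-D3(BJ)/def2-SVP in the gas phase lies 6.3 kcal/mol over the calculated value.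

From where else can the count begin? The two molecules also form a complex, and from that minimum the calculation has a barrier that comes to 15.3 kcal/mol above the complex of the two partners, in electronic energy at ωB97M-V/def2-TZVP//B3LYP-D3(BJ)/def2-SVP in the gas phase.

How far apart do the two zeros lie on the level that made the geometries? Counted from the complex of the two partners the barrier in electronic energy at B3LYP-D3(BJ)/def2-SVP in the gas phase is 4.9 kcal/mol higher than counted from the separated molecules. One caution: in a basis of this size each partner borrows the other's basis functions once the two are close, which lowers the complex and the transition state by a few kcal/mol against the separated molecules (basis-set superposition).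

What happens if the geometries stay and the method alone changes? The barrier in electronic energy above the separated molecules in the gas phase, always with the saddle point and the minima on both sides as optimised at B3LYP-D3(BJ)/def2-SVP, comes to 6.9 kcal/mol at B3LYP-D3(BJ)/def2-SVP, 14.8 kcal/mol at B3LYP/6-31G(d), 9.6 kcal/mol at M06-2X/6-31G(d), 13.4 kcal/mol at M06-2X/def2-TZVP and 12.7 kcal/mol at ωB97M-V/def2-TZVP.

Each of these can be read against the geometry's own level. From B3LYP-D3(BJ)/def2-SVP to B3LYP/6-31G(d)//B3LYP-D3(BJ)/def2-SVP the barrier, counted from the separated molecules, rises by 7.9 kcal/mol; both barriers are in electronic energy in the gas phase. Next, from B3LYP-D3(BJ)/def2-SVP to M06-2X/6-31G(d)//B3LYP-D3(BJ)/def2-SVP the barrier, counted from the separated molecules, rises by 2.7 kcal/mol; both barriers are in electronic energy in the gas phase. Then, from B3LYP-D3(BJ)/def2-SVP to M06-2X/def2-TZVP//B3LYP-D3(BJ)/def2-SVP the barrier, counted from the separated molecules, rises by 6.5 kcal/mol; both barriers are in electronic energy in the gas phase.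

Where does the step lead? The geometry's own level gives a reaction energy that comes to -59.1 kcal/mol between the minima at the two ends of the path, in electronic energy at B3LYP-D3(BJ)/def2-SVP in the gas phase. The home level gives a reaction energy that comes to -59.1 kcal/mol between the minima at the two ends of the path, in electronic energy at ωB97M-V/def2-TZVP//B3LYP-D3(BJ)/def2-SVP in the gas phase. The separated molecules give a reaction energy that comes to -64.5 kcal/mol between the separate, relaxed molecules of the two sides, in electronic energy at ωB97M-V/def2-TZVP//B3LYP-D3(BJ)/def2-SVP in the gas phase.

The blind forecast of -42.0 kcal/mol for the reaction energy in electronic energy between the separate, relaxed molecules of the two sides at ωB97M-V/def2-TZVP//B3LYP-D3(BJ)/def2-SVP in the gas phase lies 22.5 kcal/mol over the calculated value.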